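In `C[C:4](C(F)F)=[CH2:6].Clc1ccc([C:2](=[O:9])[O:7][OH:3])cc1>>C[C@@:4]1(C(F)F)[CH2:6][O:3]1.Clc1ccc([C:2]([OH:9])=[O:7])cc1`, three bonds have to form, C6-O3, C4-O3 and H3-O9, and two have to break, O3-H3 and O3-O7. O3 passes over to the alkene carbons, so C6, C4 and O3 end up in one ring, and H3 goes across to O9.

The second reaction takes the same alkene, `C=C(C)C(F)F`, with `CC(C)[C:2](=[O:9])[O:7][OH:3]` in place of `[O:9]=[C:2]([O:7][OH:3])c1ccc(Cl)cc1`. The one change is the group on C2: isopropyl for 4-chlorophenyl. C2 itself makes and breaks none of the drawn bonds, but it is joined to O7 and O9, and both of those atoms take part: O7 gives up O3, and O9 takes up H3. The group therefore sits one atom away from reacting atoms. What does the swap do to the barrier? And does the balance among the five bonds at the transition state shift, starting with the bonds closest to C2?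

The setting, unless another is named: electronic energy, ωB97M-V/def2-TZVP//B3LYP-D3(BJ)/def2-SVP, the gas phase; a barrier is measured from the separated molecules. For the swap itself, from the 4-chlorophenyl member to the isopropyl member the barrier in electronic energy above the separated molecules at ωB97M-V/def2-TZVP//B3LYP-D3(BJ)/def2-SVP in the gas phase goes up by 1.7 kcal/mol, from 24.1 kcal/mol to 25.8 kcal/mol.

Now the two transition states, one bond at a time. Bond orders are Wiberg bond orders in the IAO basis, at B3LYP-D3(BJ)/def2-SVP. O7 is joined directly to C2, and the bond to ask about next is O3-O7. In the calculation, at the transition state of the 4-chlorophenyl member, O3-O7 is further along than H3-O9, and at the transition state of the 4-chlorophenyl member, O3-O7 is further along than O3-H3. For the other member, at the transition state of the isopropyl member, H3-O9 is less advanced than O3-O7, and at the transition state of the isopropyl member, O3-H3 is less advanced than O3-O7.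

The hydrogen transfer comes next, with O3-H3 breaking and H3-O9 forming. H3-O9 and O3-H3 are about equally far along at the transition state of the 4-chlorophenyl member, and at the transition state of the isopropyl member, H3-O9 and O3-H3 are about equally far along.

Then the two new bonds on the alkene side. At the transition state of the 4-chlorophenyl member, C6-O3 and C4-O3 are about equally far along, and C6-O3 and C4-O3 are about equally far along at the transition state of the isopropyl member. Set against the hydrogen transfer, at the transition state of the 4-chlorophenyl member, H3-O9 is less advanced than C6-O3, and C6-O3 is further along than H3-O9 at the transition state of the isopropyl member.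

Laid side by side, the two members are about the same in the mean share of their change in bond order that the several forming and breaking bonds have made, the share of its change in bond order that C6-O3 has made, the share of its change in bond order that C4-O3 has made, the share of its change in bond order that H3-O9 has made, the share of its change in bond order that O3-H3 has made, the share of its change in bond order that O3-O7 has made and the synchronicity, all at the transition state.

How far along the path does each saddle point stand? In the calculation, the transition state is early in both members.

Where does the step end? The reaction energy in electronic energy between the separate, relaxed molecules of the two sides at ωB97M-V/def2-TZVP//B3LYP-D3(BJ)/def2-SVP in the gas phase for the isopropyl member, -49.8 kcal/mol, is higher than that for the 4-chlorophenyl member, -51.2 kcal/mol.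

Back to the barrier once more: the barrier in electronic energy above the separated molecules at B3LYP-D3(BJ)/def2-SVP in the gas phase for the 4-chlorophenyl member, 13.0 kcal/mol, and that for the isopropyl member, 13.9 kcal/mol, are about the same.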